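How high is the barrier of this step, given that one saddle point can be quoted with several numbers?

Let us begin with the drawing, before any energy: `COC(=O)C[N+:9](=[CH2:7])[O-:4].Fc1ccc([C:5]#[CH:1])cc1>>COC(=O)C[N:9]1[CH2:7][CH:1]=[C:5](c2ccc(F)cc2)[O:4]1`. On the left, N9 carries the positive charge and O4 the negative one. C7 is a bare methylene end, double-bonded to N9, and N9 also bears a methylene group that leads on to a methyl ester. In the other molecule C1 is the terminal alkyne carbon with its one hydrogen, and C5 carries the para-fluorophenyl ring. Comparing the two sides, C7-C1 forms and O4-C5 forms, C7-N9 drops to a single bond, C1-C5 drops from a triple to a double bond, and a ring of five atoms closes. The step drawn here, read from left to right, is a 1,3-dipolar cycloaddition of a nitrone to an alkyne.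

From these structures the forecaster reasoned that the ester group and the fluorine should have only a mild effect, since both stand remote from the forming bonds. It reasoned that an alkyne should react less readily than an alkene because its linear geometry must be distorted, and that the barrier should lie above that of a comparable alkene. The forecaster reasoned that two new sigma bonds would replace a carbon-carbon pi bond and the carbon-nitrogen double bond. The forecaster expected the alkyne to release more energy than an alkene analogue.

Now for the height itself. Here the level is ωB97M-V/def2-TZVP//B3LYP-D3(BJ)/def2-SVP in the gas phase, energies are told in electronic energy and a barrier is measured from the separated molecules, save where something else is named. For this saddle point the calculation arrives at a barrier of 9.4 kcal/mol in electronic energy above the separated molecules at ωB97M-V/def2-TZVP//B3LYP-D3(BJ)/def2-SVP in the gas phase. The blind forecast of 15.5 kcal/mol for the barrier in electronic energy above the separated molecules at ωB97M-V/def2-TZVP//B3LYP-D3(BJ)/def2-SVP in the gas phase lies 6.1 kcal/mol over the calculated value.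

Your question really begins here, with the level of theory: one set of structures, the saddle point and the minima on both sides as optimised at B3LYP-D3(BJ)/def2-SVP, gives a barrier in electronic energy above the separated molecules in the gas phase of 3.1 kcal/mol at B3LYP-D3(BJ)/def2-SVP, 5.0 kcal/mol at M06-2X/6-31G(d), 6.5 kcal/mol at ωB97X-D/def2-SVP and 9.4 kcal/mol at ωB97M-V/def2-TZVP. Take the first of the other levels: set against B3LYP-D3(BJ)/def2-SVP, M06-2X/6-31G(d)//B3LYP-D3(BJ)/def2-SVP raises the barrier, counted from the separated molecules, by 1.9 kcal/mol; both barriers are in electronic energy in the gas phase. The next one goes the same way: set against B3LYP-D3(BJ)/def2-SVP, ωB97X-D/def2-SVP//B3LYP-D3(BJ)/def2-SVP raises the barrier, counted from the separated molecules, by 3.4 kcal/mol; both barriers are in electronic energy in the gas phase.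

That leaves the question of where the step leads. The path ends with a reaction energy of -49.6 kcal/mol in electronic energy between the minima at the two ends of the path at ωB97M-V/def2-TZVP//B3LYP-D3(BJ)/def2-SVP in the gas phase. The same path has a reaction energy of -46.6 kcal/mol in electronic energy between the minima at the two ends of the path at B3LYP-D3(BJ)/def2-SVP in the gas phase. The calculation also has a reaction energy of -55.8 kcal/mol in electronic energy between the separate, relaxed molecules of the two sides at ωB97M-V/def2-TZVP//B3LYP-D3(BJ)/def2-SVP in the gas phase. The blind forecast of -40.0 kcal/mol for the reaction energy in electronic energy between the separate, relaxed molecules of the two sides at ωB97M-V/def2-TZVP//B3LYP-D3(BJ)/def2-SVP in the gas phase lies 15.8 kcal/mol over the calculated value.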